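Let us begin with what the board shows. The reactant `[CH3:6][C:2]1([N+:9](C)(C)[O-:8])CCCC1` holds a five-membered carbon ring. One ring carbon, C2, carries two further groups: the methyl carbon C6, which bears H6, and the nitrogen N9. N9 has two methyl groups of its own and the oxygen O8. N9 carries a formal positive charge and O8 a formal negative charge. O8 and H6 therefore belong to one molecule, linked through N9, C2 and C6. On the other side we write `[CH2:6]=[C:2]1CCCC1` and `C[N:9](C)[OH:8]`. To get there, H6-O8 forms, H6-C6 breaks, C2-N9 breaks, and C6-C2 rises to a double bond.

The forecaster pictured O8 as an internal base that takes H6 from C6. It reasoned that C2-N9 should break and C6-C2 should gain its double bond in the same concerted motion. The forecaster argued that a tertiary C2 should weaken C2-N9 and bring the barrier below that of a primary or secondary substrate. For the overall balance, one carbon-nitrogen and one carbon-hydrogen bond lost should nearly offset a carbon-carbon pi bond and an oxygen-hydrogen bond gained, with a small bias uphill. The forecaster expected the relief at the tertiary centre to cancel part of that bias. It thought the whole step should end slightly uphill.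

How high is the climb, then? Before we put numbers up, the level is ωB97M-V/def2-TZVP//B3LYP-D3(BJ)/def2-SVP in the gas phase and the energies are given in electronic energy, unless something else is named; a barrier is counted from the reactant at its lowest located minimum. For this saddle point the calculation gives a 31.2 kcal/mol barrier in electronic energy above the reactant at its lowest located minimum at ωB97M-V/def2-TZVP//B3LYP-D3(BJ)/def2-SVP in the gas phase. The blind forecast of 25.0 kcal/mol for the barrier in electronic energy above the reactant at its lowest located minimum at ωB97M-V/def2-TZVP//B3LYP-D3(BJ)/def2-SVP in the gas phase was 6.2 kcal/mol too low. The two sides of the equation come next, and across them we arrive at a reaction energy of 7.5 kcal/mol in electronic energy between the separate, relaxed molecules of the two sides at ωB97M-V/def2-TZVP//B3LYP-D3(BJ)/def2-SVP in the gas phase. The blind forecast of 4.0 kcal/mol for the reaction energy in electronic energy between the separate, relaxed molecules of the two sides at ωB97M-V/def2-TZVP//B3LYP-D3(BJ)/def2-SVP in the gas phase was 3.5 kcal/mol too low.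

Now we take the same saddle point through the other kinds of energy, one rung at a time. The first rung is a 27.0 kcal/mol barrier in electronic energy with zero-point energy above the reactant at its lowest located minimum at ωB97M-V/def2-TZVP//B3LYP-D3(BJ)/def2-SVP in the gas phase. Then we write down a 27.2 kcal/mol barrier in enthalpy above the reactant at its lowest located minimum at ωB97M-V/def2-TZVP//B3LYP-D3(BJ)/def2-SVP in the gas phase. The next entry on our ladder is a 26.0 kcal/mol barrier in free energy (harmonic, 1 atm) above the reactant at its lowest located minimum at ωB97M-V/def2-TZVP//B3LYP-D3(BJ)/def2-SVP in the gas phase. A different treatment of the low modes gives a 26.4 kcal/mol barrier in free energy (low modes after Grimme, 1 atm) above the reactant at its lowest located minimum at ωB97M-V/def2-TZVP//B3LYP-D3(BJ)/def2-SVP in the gas phase. The standard state of a free energy for dissolved species is the reference concentration to which every species is referred. Changing to that reference, the harmonic treatment carries a 26.0 kcal/mol barrier in free energy (harmonic, 1 M) above the reactant at its lowest located minimum at ωB97M-V/def2-TZVP//B3LYP-D3(BJ)/def2-SVP in the gas phase, and the low-mode treatment carries a 26.4 kcal/mol barrier in free energy (low modes after Grimme, 1 M) above the reactant at its lowest located minimum at ωB97M-V/def2-TZVP//B3LYP-D3(BJ)/def2-SVP in the gas phase.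

We now keep the geometries and change the method. The barrier in electronic energy above the reactant at its lowest located minimum in the gas phase, always with the saddle point and the minima on both sides as optimised at B3LYP-D3(BJ)/def2-SVP, comes to 21.8 kcal/mol at B3LYP-D3(BJ)/def2-SVP, 23.6 kcal/mol at B3LYP/6-31G(d), 23.8 kcal/mol at B3LYP-D3(BJ)/def2-TZVP, 29.0 kcal/mol at ωB97X-D/def2-TZVP and 31.2 kcal/mol at ωB97M-V/def2-TZVP. Taking each method in turn against the geometry's own level, in electronic energy in the gas phase, the change from B3LYP-D3(BJ)/def2-SVP to B3LYP/6-31G(d)//B3LYP-D3(BJ)/def2-SVP raises the barrier, counted from the reactant at its lowest located minimum, by 1.8 kcal/mol. Next on the board, in electronic energy in the gas phase, the change from B3LYP-D3(BJ)/def2-SVP to B3LYP-D3(BJ)/def2-TZVP//B3LYP-D3(BJ)/def2-SVP raises the barrier, counted from the reactant at its lowest located minimum, by 2.0 kcal/mol. Finally, in electronic energy in the gas phase, the change from B3LYP-D3(BJ)/def2-SVP to ωB97X-D/def2-TZVP//B3LYP-D3(BJ)/def2-SVP raises the barrier, counted from the reactant at its lowest located minimum, by 7.2 kcal/mol.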